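`FC(F)(F)O[C:2](=[CH2:7])/[CH:4]=[CH:9]\[CH3:5]`

The bonds you have to find in this reaction are H5-C7, to be made, and H5-C5, to be broken: `FC(F)(F)O[C:2](=[CH2:7])/[CH:4]=[CH:9]\[CH3:5]>>FC(F)(F)O/[C:2]([CH3:7])=[CH:4]/[CH:9]=[CH2:5]`. As drawn, from left to right, this step is a [1,5]-sigmatropic hydrogen shift.

What do you have on the left? A chain of five carbons runs C7, C2, C4, C9, C5, and it carries two conjugated double bonds, C2-C7 and C9-C4. C7 is a methylene end with two hydrogens. C5, at the other end of the chain, is a methyl group, and H5 is one of its three hydrogens. C4 and C9 bear one hydrogen each. C2 bears no hydrogen: its neighbours are C7, C4 and the oxygen of a trifluoromethoxy group. Across C9-C4 the drawing is cis, with C2 and C5 on the same side of that double bond.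

Which end gives up the hydrogen, and which end takes it? C5 gives up H5, and C7 takes it. What has to happen to the four carbon-carbon bonds of the chain? C2-C7 drops to a single bond. C4-C2 rises to a double bond. C9-C4 drops to a single bond. C5-C9 rises to a double bond. Does the oxygen take part? No bond to it changes: it stays on C2, and the trifluoromethyl group stays on it.

And what is new on the right? C5 is now a methylene end, C7 is now a methyl group, and C2 holds its oxygen on a double bond to C4, with that oxygen and C9 trans across it.

Electronic energies in the gas phase, barriers from the reactant at its lowest located minimum; both levels on geometries from B3LYP-D3(BJ)/def2-SVP. Between B3LYP-D3(BJ)/def2-SVP and ωB97M-V/def2-TZVP this step's barrier moves by +3.0 kcal/mol: from 34.5 kcal/mol to 37.5 kcal/mol. Over 502 steps of the class, computed alike, that change has a median of +3.3 kcal/mol; its middle eight tenths run from +0.8 kcal/mol to +4.5 kcal/mol: this step lies inside that span. For a next step of this class computed alike: add the class's median to the barrier at B3LYP-D3(BJ)/def2-SVP and allow for 2.5 kcal/mol: so near the sum came to the barrier at ωB97M-V/def2-TZVP in eight of ten or more of these steps. Held against this step: the sum, 37.8 kcal/mol, lies 0.3 kcal/mol from the barrier at ωB97M-V/def2-TZVP, 37.5 kcal/mol: inside the allowance.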